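Question: for the rearrangement `Oc1ccc([C:5]([O:4][CH2:6][CH:8]=[CH2:9])=[CH2:2])cc1>>Oc1ccc([C:5](=[O:4])[CH2:2][CH2:9][CH:8]=[CH2:6])cc1`, what did a forecast made from the structures alone say about the barrier, the two critical distances and the position of the transition state, and what does the calculation give for each?

The forecaster could see the drawn reactant `[CH2:9]=[CH:8][CH2:6][O:4][C:5](=[CH2:2])c1ccc(O)cc1`, the drawn product `[CH2:6]=[CH:8][CH2:9][CH2:2][C:5](=[O:4])c1ccc(O)cc1`, the list of bonds that change, the method and the medium. No energy, no distance and no bond order was available to it. The structures show this much. O4 links C5 to the allyl carbon C6. C5 carries the ring with the hydroxy group and a double bond to the methylene carbon C2. In the step, C2-C9 forms and O4-C6 breaks. C5-O4 rises to a double bond and C6-C8 rises to a double bond. C2-C5 drops to a single bond and C8-C9 drops to a single bond. The reacting atoms make a ring of six atoms at the transition state, in a chair shape.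

On the barrier, the forecaster reasoned that the aryl ring on C5 would steady the reactant somewhat through its conjugation with the enol ether double bond. It reasoned further that the same ring, helped by its para hydroxy group, would steady the partly broken arrangement at the saddle point to a greater degree. The barrier was therefore expected to lie under that of the parent compound without the ring. On the distances, the forecaster thought that this influence would make the transition state somewhat dissociative. O4-C6 should then be stretched past a normal single bond, while C2-C9 should still be long. On the position, the forecaster argued that the heat released in making a conjugated aryl ketone would pull the saddle point toward the reactant side. It judged that the stretching of the carbon-oxygen bond would push the other way, so that the guess was central.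

Now the calculation, geometry first. The saddle point carries a single imaginary frequency of 500i cm-1, and the path has a single stage. The optimised structure has C2-C9 at 2.31 Å at the transition state. On this distance, the forecast of 2.30 Å for C2-C9 is 0.01 Å shorter than the calculated value and counts as a hit. The breaking bond starts as O4-C6 at 1.43 Å at the reactant end of the path and appears at the saddle point as O4-C6 at 1.86 Å at the transition state. The forecast of 1.96 Å for O4-C6 is 0.10 Å longer than the calculated value and counts as a hit.

The energy comes next, and its convention must be fixed: unless something else is named, an energy here is an enthalpy at ωB97M-V/def2-TZVP on geometries from B3LYP-D3(BJ)/def2-SVP in the gas phase, and a barrier is counted from the reactant at its lowest located minimum. The climb to the chair comes out as a 27.5 kcal/mol barrier in enthalpy above the reactant at its lowest located minimum at ωB97M-V/def2-TZVP//B3LYP-D3(BJ)/def2-SVP in the gas phase. For that height, the blind forecast of 26.5 kcal/mol for the barrier in enthalpy above the reactant at its lowest located minimum at ωB97M-V/def2-TZVP//B3LYP-D3(BJ)/def2-SVP in the gas phase lies 1.0 kcal/mol under the calculated value and counts as a hit. The step as a whole has a reaction energy of -22.0 kcal/mol in enthalpy between the separate, relaxed molecules of the two sides at ωB97M-V/def2-TZVP//B3LYP-D3(BJ)/def2-SVP in the gas phase.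

The remaining point is where the saddle point lies along the change in bonding. For this purpose, charges are IAO charges and bond orders are Wiberg bond orders in the IAO basis, at B3LYP-D3(BJ)/def2-SVP. In these terms C2-C9 has covered 33% of the way to its product bond order at the transition state, and O4-C6 has covered 48% of the way to its product bond order. Over both bonds, the two forming and breaking bonds have made 40% of their change in bond order on average. As to the position, the blind forecast that the transition state would be central holds: the saddle point is central.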